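We begin with what the forecaster can see and what it cannot: it has the structures, the bonds that change, the level and the medium, and it has no number from any calculation. Let us put the same drawing on the board: `CC(C)[C:7](C)=[CH2:5].FC(F)(F)[C:1](=[O:2])[O:9][OH:10]>>CC(C)[C@:7]1(C)[CH2:5][O:10]1.FC(F)(F)[C:1]([OH:2])=[O:9]`. As drawn, from left to right, this step is an epoxidation of an alkene by a peracid (the Prilezhaev reaction). Partner A is `[CH2:5]=[C:7](C)C(C)C`, which bears C5 and C7, and partner B is `[O:2]=[C:1]([O:9][OH:10])C(F)(F)F`, which bears C1, O2, H10, O9 and O10.

Reading the drawing, we see that C7 carries a methyl group and an isopropyl group, while C5 is a bare methylene end. On the other side, O10 is the outer oxygen of the peroxy group: it is bound to O9 and to H10, and O9 sits on C1, which also carries O2 and the trifluoromethyl group. The drawn changes are plain: C5-O10, C7-O10 and H10-O2 form, while O10-H10 and O10-O9 break. One product carries a three-membered ring, and the other is a carboxylic acid.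

What would someone with only these drawings expect? The forecaster reasoned that the two alkyl groups on C7 would make the alkene a good nucleophile. It reasoned that the trifluoromethyl group would weaken O10-O9 and would make O10 strongly electrophilic. It expected both effects to pull the barrier down, and it expected the loss of freedom in bringing two molecules together to push the barrier up. It guessed one figure for the free-energy barrier. The forecaster argued that positive charge would be better accommodated at C7, so O10 should bind more tightly to C5. It guessed a figure for C5-O10 at the transition state. The forecaster expected O10-O9 to be stretched at the transition state and still unbroken, and it guessed a figure for that distance too. The forecaster concluded that a strongly exergonic step with long forming bonds should have an early transition state.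

Now we turn to the calculation and stay with the geometry. Along the path, the peroxide link shows an O10-O9 distance of 1.43 Å at the reactant end of the path and an O10-O9 distance of 1.77 Å at the transition state. The forecast of 1.85 Å for O10-O9 is 0.08 Å longer than the calculated value and counts as a hit. On the alkene side the optimised structure has a C5-O10 distance of 2.13 Å. The forecast of 2.05 Å for C5-O10 is 0.08 Å shorter than the calculated value and counts as a hit. The other alkene carbon stands at a C7-O10 distance of 2.27 Å. On the proton's side we write down an O10-H10 distance of 0.99 Å at the reactant end of the path, an O10-H10 distance of 0.99 Å at the transition state and an H10-O2 distance of 1.78 Å.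

What about the orbitals of the two partners? The calculation places the HOMO of partner A at -6.7 eV at B3LYP-D3(BJ)/def2-SVP and the LUMO of partner B at -1.7 eV at B3LYP-D3(BJ)/def2-SVP. The gap from the HOMO of partner A to the LUMO of partner B at B3LYP-D3(BJ)/def2-SVP, 5.1 eV, is smaller than the gap from the HOMO of partner B to the LUMO of partner A at B3LYP-D3(BJ)/def2-SVP, 9.2 eV. Charge comes next, and we need a convention for it: the charges are IAO charges and the bond orders are of Wiberg's kind, in the IAO basis, at B3LYP-D3(BJ)/def2-SVP. Partner A has given up 0.32 e of charge at the transition state, and partner B has taken up 0.32 e of charge at the transition state.

Now we are ready for energies. For everything on the board from here, unless the sentence names something else, read every energy as free energy (harmonic, 1 M) at ωB97M-V/def2-TZVP on geometries from B3LYP-D3(BJ)/def2-SVP in the gas phase and every barrier as measured from the separated molecules. Across the whole step we write down a reaction energy of -52.8 kcal/mol in free energy (harmonic, 1 M) between the separate, relaxed molecules of the two sides at ωB97M-V/def2-TZVP//B3LYP-D3(BJ)/def2-SVP in the gas phase. What does it take to reach the transition state? The 1.0 kcal/mol of electronic energy to distort partner A, the 20.6 kcal/mol of electronic energy to distort partner B and the electronic interaction energy of -18.4 kcal/mol between them add up to the barrier of 3.2 kcal/mol in electronic energy above the separated molecules at B3LYP-D3(BJ)/def2-SVP in the gas phase. For the free energy, on the geometries optimised at B3LYP-D3(BJ)/def2-SVP, the saddle point's and those of the minima on both sides, the barrier in free energy (harmonic, 1 M) above the separated molecules in the gas phase comes to 11.9 kcal/mol at B3LYP-D3(BJ)/def2-SVP, 23.5 kcal/mol at M06-2X/6-31G(d), 15.7 kcal/mol at PBE0-D3(BJ)/def2-SVP, 22.4 kcal/mol at ωB97X-D/def2-TZVP and 22.4 kcal/mol at ωB97M-V/def2-TZVP. The blind forecast of 17.0 kcal/mol for the barrier in free energy (harmonic, 1 M) above the separated molecules at ωB97M-V/def2-TZVP//B3LYP-D3(BJ)/def2-SVP in the gas phase lies 5.4 kcal/mol under the calculated value.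

Our remaining question is how far along the transition state stands. The bond order of O10-O9 at the transition state, 0.57, is smaller than that of O10-H10, 0.76. O10-O9 has made 41% of its change in bond order at the transition state, and C5-O10 has made 29% of its change in bond order. C7-O10 has made 19% of its change in bond order, and H10-O2 has made 14% of its change in bond order. On the proton's side, O10-H10 has made 2% of its change in bond order. On average the several forming and breaking bonds stand at 21% of their change in bond order. The path has a single stage, and the structure carries a synchronicity of 0.67 at the transition state. The blind forecast that the transition state would be early holds: the transition state is early.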